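All that a forecaster could see here were the structures and the bonds that change; it could see no number of the calculation. The step as drawn is `CC[C:2](CC)([CH2:5]C)[S@@:4](C)=[O:7]>>CC[C:2](CC)=[CH:5]C.C[S:4][OH:7]`. As drawn, from left to right, this step is a sulfoxide syn elimination. C2 is a fully substituted carbon: it bears S4, two ethyl groups and C5, and C5 is the methylene carbon of a third ethyl group. H5 is one of the two hydrogens on C5, and S4 carries a methyl group and O7. On the right stand the alkene `C[CH:5]=[C:2](CC)CC` and `C[S:4][OH:7]`, in which O7 carries the former H5. Reading the two sides against each other, H5-C5 and C2-S4 break, H5-O7 forms, C5-C2 rises to a double bond, and S4-O7 drops to a single bond.

The forecaster reasoned that this substitution would make the step an easy case. It expected the positive character building on C2 to be well supported by the alkyl substituents as sulfur departed. The new trisubstituted double bond should gain some stabilization from its alkyl groups. The forecaster judged that a sulfur bearing only a methyl group would be small enough to stay out of the way. These points should put the barrier somewhat below that of a simple primary or secondary alkyl case. For the geometry, the forecaster expected a considerably stretched carbon-sulfur bond, since a tertiary center should favour its heterolytic loosening. The hydrogen transfer was thought to be partly advanced at the same point. The forecaster concluded that breaking and forming bonds would both be partly advanced and that the transition state would be central.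

Now the calculation. The saddle point that links the two sides has a single imaginary frequency of 847i cm-1, and the path has a single stage. For the energies, what follows is electronic energy at ωB97M-V/def2-TZVP on geometries from B3LYP-D3(BJ)/def2-SVP in the gas phase, with each barrier counted from the reactant at its lowest located minimum, wherever nothing else is named. Between the two sides of the equation lies a reaction energy that comes to 15.1 kcal/mol in electronic energy between the separate, relaxed molecules of the two sides at ωB97M-V/def2-TZVP//B3LYP-D3(BJ)/def2-SVP in the gas phase. The climb to the saddle point comes out as a barrier that comes to 32.5 kcal/mol in electronic energy above the reactant at its lowest located minimum at ωB97M-V/def2-TZVP//B3LYP-D3(BJ)/def2-SVP in the gas phase. The blind forecast of 27.0 kcal/mol for the barrier in electronic energy above the reactant at its lowest located minimum at ωB97M-V/def2-TZVP//B3LYP-D3(BJ)/def2-SVP in the gas phase was 5.5 kcal/mol too low.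

The geometry comes next, beginning with the carbon that gives up the hydrogen. The optimised structure goes from an H5-C5 distance of 1.10 Å at the reactant end of the path to an H5-C5 distance of 1.29 Å at the transition state. The forecast of 1.35 Å for H5-C5 was 0.06 Å too long, which counts as a hit. At the carbon-sulfur bond, the path runs from a C2-S4 distance of 1.91 Å at the reactant end of the path to a C2-S4 distance of 2.54 Å at the transition state. The forecast of 2.40 Å for C2-S4 was 0.14 Å too short, which counts as a hit. The bond to oxygen appears with an H5-O7 distance of 1.32 Å, set beside an H5-O7 distance of 0.98 Å at the product end of the path. The atoms in motion in the imaginary mode are another matter: of the stretching of the three forming and breaking bonds in the imaginary mode, H5-O7 makes up 55%. In the same mode, of the stretching of the three forming and breaking bonds in the imaginary mode, C2-S4 makes up 1%.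

How far have the bonds come at the saddle point? The bond orders are of Wiberg's kind, in the IAO basis and the charges are IAO charges, at B3LYP-D3(BJ)/def2-SVP. The structure there has an H5-C5 bond order of 0.51 at the transition state, an H5-O7 bond order of 0.37 and a C2-S4 bond order of 0.34. Between the two alkene carbons stands a C5-C2 bond order of 1.31. The charges on the sulfur and the oxygen belong beside these figures. S4 has 0.99 e on S4 at the reactant end of the path and then 0.57 e on S4 at the transition state. O7 has -0.88 e on O7 at the reactant end of the path and then -0.71 e on O7 at the transition state. In terms of progress, H5-O7 stands at 46% of its change in bond order, and H5-C5 stands at 49% of its change in bond order. H5-C5 and H5-O7 are about equally far along at the transition state. For the carbon-sulfur bond, C2-S4 stands at 57% of its change in bond order at the transition state. On average the three forming and breaking bonds stand at 51% of their change in bond order. The blind forecast that the transition state would be central holds: this is a central transition state.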